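`COC(=O)[C:9]([C:7](C)=[CH2:2])=[CH2:4].FC(F)[CH:1]=[O:5]`

On the diene, C7 carries a methyl group and C9 carries the group that varies: a methoxycarbonyl group in `[CH2:2]=[C:7](C)[C:9](=[CH2:4])C(=O)OC`, a chloro group in `[CH2:2]=[C:7](C)[C:9](=[CH2:4])Cl`. C7 is bonded to the methylene end C2, and C9 to the methylene end C4. The partner is the aldehyde `[O:5]=[CH:1]C(F)F`, whose carbonyl carbon C1 carries a difluoromethyl group and whose oxygen is O5. The varied group stands on C9, next to C4, an atom that gains a bond.

Drawn with labels, the methoxycarbonyl reaction is `COC(=O)[C:9]([C:7](C)=[CH2:2])=[CH2:4].FC(F)[CH:1]=[O:5]>>COC(=O)[C:9]1=[C:7](C)[CH2:2][C@@H:1](C(F)F)[O:5][CH2:4]1`. C2-C1 forms, C4-O5 forms, and a six-membered ring closes. C7-C9 rises to a double bond, and C1-O5, C2-C7 and C4-C9 drop to single bonds.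

What should the change at C9 do to the barrier? The forecaster reasoned that the diene would supply electrons to the aldehyde. It expected positive charge to collect on the atoms C7, C9 and C4. It mistakenly held that a chloro group on C9 should stabilize that charge through a lone pair, but C9 is the middle carbon of this allyl unit, where a lone pair cannot delocalize the charge. The ester group should pull electron density out of the diene and destabilize that charge. The forecaster concluded that the chloro member would have the lower barrier and that a clear gap would separate the two.

The setting, unless another is named: electronic energy, ωB97M-V/def2-TZVP//B3LYP-D3(BJ)/def2-SVP, the gas phase, with a barrier measured from the separated molecules. On the ranking of the two members, the blind forecast that the chloro member would have the lower barrier does not hold: the barrier in electronic energy above the separated molecules at ωB97M-V/def2-TZVP//B3LYP-D3(BJ)/def2-SVP in the gas phase for the chloro member, 18.6 kcal/mol, is higher than that for the methoxycarbonyl member, 14.5 kcal/mol. The blind forecast of 2.5 kcal/mol for the gap by which the chloro member would lie below the other, both barriers taken in electronic energy above the separated molecules at ωB97M-V/def2-TZVP//B3LYP-D3(BJ)/def2-SVP in the gas phase, came out 6.6 kcal/mol too large. With the two groups compared at C9, the barrier in electronic energy above the separated molecules at ωB97M-V/def2-TZVP//B3LYP-D3(BJ)/def2-SVP in the gas phase of the methoxycarbonyl member lies 4.1 kcal/mol below that of the chloro member.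

What do the two transition states look like? Bond orders are Wiberg bond orders in the IAO basis, at B3LYP-D3(BJ)/def2-SVP. The transition state is early in both members.

The forming bonds come next: C4-O5 at the end next to C9, then C2-C1 at the other end. The two members are about the same in the mean share of their change in bond order that the two forming bonds have made, the share of its change in bond order that C2-C1 has made and the share of its change in bond order that C4-O5 has made, all at the transition state. C2-C1 is further along than C4-O5 at the transition state of the chloro member.

How evenly do the two forming bonds change? The calculation reports a synchronicity of 0.85 at the transition state of the methoxycarbonyl member and a synchronicity of 0.80 at the transition state of the chloro member.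

Where does the step end? The reaction energy in electronic energy between the separate, relaxed molecules of the two sides at ωB97M-V/def2-TZVP//B3LYP-D3(BJ)/def2-SVP in the gas phase for the chloro member, -36.0 kcal/mol, is higher than that for the methoxycarbonyl member, -38.4 kcal/mol.

On the method that produced the geometries, the barrier in electronic energy above the separated molecules at B3LYP-D3(BJ)/def2-SVP in the gas phase for the chloro member, 12.0 kcal/mol, is higher than that for the methoxycarbonyl member, 8.2 kcal/mol.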